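The trifluoromethyl member: `C/[N:9]=[N+:6](\C)[N-:5]C.FC(F)(F)[C:8]#[CH:4]>>C[N:9]1[N:6](C)[N:5](C)[C:8](C(F)(F)F)=[CH:4]1`

The cyclopropyl member: `C/[N:9]=[N+:6](\C)[N-:5]C.C1CC1[C:8]#[CH:4]>>C[N:9]1[N:6](C)[N:5](C)[C:8](C2CC2)=[CH:4]1`

The two reactions shown share their class: either one, taken from left to right as drawn, is a 1,3-dipolar cycloaddition of an azimine to an alkyne.

The single change between the two: a trifluoromethyl group in the trifluoromethyl member, a cyclopropyl group in the cyclopropyl member. Everything else in the drawings is shared, and one description does for both. Left-hand side: two separate molecules. One is the azimine, a chain of N9, N6 and N5 with a methyl group on each nitrogen, N9-N6 drawn double, a positive charge on N6 and a negative charge on N5. The other is the alkyne, C8 triple-bonded to C4, with a hydrogen on C4. Right-hand side: one neutral molecule with a five-membered ring, running N9, N6, N5, C8, C4. Two bonds form: N9-C4 and N5-C8. No link between two atoms is gone outright. N9-N6, double on the left, drops to a single bond. C4-C8, triple on the left, is drawn double on the right. The charges on N6 and N5 are gone. The changed group sits directly on C8, one of the atoms whose bonds change: on the left on an alkyne carbon, on the right on a ring carbon bonded to N5 and C4.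

For both members the reaction energy is taken between the separate, relaxed molecules of the two sides, right-hand side less left-hand side; reaction energies are ranked with their signs, the more negative being the lower, and not ranked at 1.0 kcal/mol or less apart; the same structures, those optimised at B3LYP-D3(BJ)/def2-SVP, are used at both levels; what is compared throughout is the electronic reaction energy in the gas phase.

At B3LYP-D3(BJ)/def2-SVP the trifluoromethyl member shows a reaction energy of -61.2 kcal/mol, the cyclopropyl member one of -53.6 kcal/mol, so that the trifluoromethyl member lies 7.6 kcal/mol lower.

For the reaction energy at ωB97M-V/def2-TZVP the calculation returns -60.1 kcal/mol for the trifluoromethyl member and -53.7 kcal/mol for the cyclopropyl member; the difference comes to 6.4 kcal/mol, and the lower value belongs to the trifluoromethyl member.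

The difference, the cyclopropyl member's reaction energy less the trifluoromethyl member's, is what a formal exchange would cost or give: the cyclopropyl member's reaction forwards together with the trifluoromethyl member's backwards.

As the level changes, the trifluoromethyl member's reaction energy shifts by +1.1 kcal/mol, the cyclopropyl member's by -0.1 kcal/mol; the difference was +7.6 kcal/mol and becomes +6.4 kcal/mol: a change of 1.2 kcal/mol.

For this class the count runs over 570 pairs, which draw on 377 reactions: this change of level shifts a reaction energy by 1.6 kcal/mol and the difference within a pair by 1.1 kcal/mol, median sizes; in eight pairs out of ten the difference changes by at most 2.0 kcal/mol; a lower member is named at B3LYP-D3(BJ)/def2-SVP in 447 pairs; at ωB97M-V/def2-TZVP that member stays lower in 417, gives way in 1, and the call is too close in 29; this pair was itself counted.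

For one more pair from the class, the difference at B3LYP-D3(BJ)/def2-SVP serves as the estimate at ωB97M-V/def2-TZVP, to within 2.0 kcal/mol eight times out of ten; the ranking is kept in 417 of 447 ranked pairs; the 1.1 kcal/mol of a difference compares with 1.6 kcal/mol for a reaction energy on its own: larger, though not double; agreement between the two settings is counted; the accuracy of either level is a separate matter.

This pair's own difference changes by 1.2 kcal/mol between the two settings, within the rule's 2.0 kcal/mol; the trifluoromethyl member stays the lower member, at B3LYP-D3(BJ)/def2-SVP and at ωB97M-V/def2-TZVP.

How often such an estimate holds was counted on some computed cases of the class; for further cases it may hold less often.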